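Begin with what the forecaster had in front of it. It could see the structures, the bonds that change, the level and the medium, and it could see no number of the calculation. Here is the step as drawn: `C[C:6]1=[CH:8][C:2](=O)[C@@:9]1(C)CC#N>>C/[C:6]([CH:8]=[C:2]=O)=[C:9](\C)CC#N`. The step drawn here, read from left to right, is an electrocyclic ring opening of a cyclobutenone to a vinylketene.

Read the left side with me. The reactant holds a four-membered ring. Going around it you meet C2, C8, C6 and C9. C2 carries the carbonyl oxygen, C8 a hydrogen and C6 a methyl group. C9 is quaternary, with a methyl group and a cyanomethyl group. Now compare the right side. C2-C9 breaks, C6-C9 rises to a double bond, C8-C6 drops to a single bond and C2-C8 rises to a double bond. That leaves C2 as the central carbon of the ketene.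

How high should the climb be? The forecaster reasoned that the height would depend chiefly on how well the breaking bond could overlap with the developing allyl-like system. It thought the two alkyl groups on C9 would neither donate nor withdraw strongly. The forecaster argued that the cyano group stood one carbon removed from the forming double bond and should change the barrier only a little. It expected the methyl group on C6 to give a small help. The forecaster judged these effects mild and expected a free-energy barrier that they would shift only slightly.

And what would the saddle point look like? The forecaster pictured C2-C9 stretched well beyond a normal single bond. It expected the ring to be still clearly recognizable and the ketene not yet linear. From that picture the forecaster inferred a length for the breaking bond. The geometry should be central between reactant and product.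

Now to the calculation. Barriers are counted from the reactant at its lowest located minimum; unless something else is named they are given in free energy (low modes after Grimme, 1 atm), in the gas phase, at ωB97M-V/def2-TZVP//B3LYP-D3(BJ)/def2-SVP. The climb comes out as a barrier in free energy (low modes after Grimme, 1 atm) above the reactant at its lowest located minimum at ωB97M-V/def2-TZVP//B3LYP-D3(BJ)/def2-SVP in the gas phase that comes to 30.5 kcal/mol. The blind forecast of 28.0 kcal/mol for the barrier in free energy (low modes after Grimme, 1 atm) above the reactant at its lowest located minimum at ωB97M-V/def2-TZVP//B3LYP-D3(BJ)/def2-SVP in the gas phase came out 2.5 kcal/mol too low. And the two sides of the step? For the whole step you get a reaction energy in free energy (low modes after Grimme, 1 atm) between the separate, relaxed molecules of the two sides at ωB97M-V/def2-TZVP//B3LYP-D3(BJ)/def2-SVP in the gas phase that comes to 1.5 kcal/mol.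

Look next at the saddle point itself. It has a single imaginary frequency of 466i cm-1. Return to the breaking bond. You start from C2-C9 at 1.57 Å at the reactant end of the path, and the saddle point has C2-C9 at 2.15 Å at the transition state. The forecast of 2.10 Å for C2-C9 came out 0.05 Å too short, which counts as a hit.

Charges and bond orders come next, and the charges are IAO charges and the bond orders are of Wiberg's kind, in the IAO basis, at B3LYP-D3(BJ)/def2-SVP. Take the two atoms of the breaking bond. At the carbonyl end you read C2 with a charge of 0.37 e at the reactant end of the path and C2 with a charge of 0.39 e at the transition state. The other end has C9 with a charge of -0.01 e at the reactant end of the path and C9 with a charge of -0.07 e at the transition state.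

How far has each bond moved? The breaking bond has a C2-C9 bond order of 0.38, and C2-C9 stands at 60% of its change in bond order. Among the other three bonds you find a C2-C8 bond order of 1.36, a C6-C9 bond order of 1.30 and a C8-C6 bond order of 1.37. Along the path the bonds change in one stage. And the place of the saddle point on the path? The blind forecast that the transition state would be central does not hold: the saddle point is late.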